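`C[CH:4]=[CH2:9].C=[C:6]=[N:2][CH2:1]O`

Two bonds have to be made, C9-H1 and C4-C6, and one has to be given up: C1-H1 breaks. The partners are `C[CH:4]=[CH2:9]` and `C=[C:6]=[N:2][CH2:1]O`, and the product is `C=[C:6](/[N:2]=[CH:1]\O)[CH:4](C)[CH3:9]`.

What do the drawn structures say about the other bonds? C4-C9 drops to a single bond. C6-N2 drops to a single bond as well. C1-N2 rises to a double bond. H1 leaves C1 and ends on C9, while C4 becomes attached to C6.

How are these atoms arranged at the saddle point? C1, N2, C6, C4, C9 and H1 are the reacting atoms, and at the saddle point they form a ring of six atoms.

Where do the geometries come from? The saddle point and the minima on both sides of it were optimised at B3LYP-D3(BJ)/def2-SVP in the gas phase, and each other level is applied to those structures as they stand.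

How are the energies counted? Throughout, barriers are counted from the separated molecules; unless something else is named they are given in electronic energy, in the gas phase, at B3LYP-D3(BJ)/def2-SVP.

What does the dispersion term do to this barrier? According to the calculation, at B3LYP-D3(BJ)/def2-SVP, in electronic energy, the D3(BJ) dispersion term lowers the barrier, counted from the separated molecules, by 7.9 kcal/mol.

What does the next level do? For this saddle point, going from B3LYP-D3(BJ)/def2-SVP to M06-2X/def2-TZVP//B3LYP-D3(BJ)/def2-SVP, in electronic energy in the gas phase, raises the barrier, counted from the separated molecules, by 7.6 kcal/mol.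

And the last level? Here going from B3LYP-D3(BJ)/def2-SVP to ωB97M-V/def2-TZVP//B3LYP-D3(BJ)/def2-SVP, in electronic energy in the gas phase, raises the barrier, counted from the separated molecules, by 8.4 kcal/mol.

How high, then, is the barrier itself at each level? With the dispersion term left out, the computed value is a barrier of 31.0 kcal/mol in electronic energy above the separated molecules at B3LYP/def2-SVP//B3LYP-D3(BJ)/def2-SVP in the gas phase.

The next single point yields a barrier of 30.7 kcal/mol in electronic energy above the separated molecules at M06-2X/def2-TZVP//B3LYP-D3(BJ)/def2-SVP in the gas phase.

The last of the levels leaves the step with a barrier of 31.5 kcal/mol in electronic energy above the separated molecules at ωB97M-V/def2-TZVP//B3LYP-D3(BJ)/def2-SVP in the gas phase.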